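Let us start with what is drawn. The diene `[CH2:6]=[CH:8][C:4](=[CH2:2])OC` carries a methoxy group on C4, one of its two inner carbons; C2 and C6 are its methylene ends, and C8 bears only hydrogen. The partner `O=C1[CH:9]=[CH:1]C(=O)N1` is a five-membered imide ring in which C1 and C9 each sit next to a carbonyl group. To reach `CO[C:4]1=[CH:8][CH2:6][C@@H:9]2C(=O)NC(=O)[C@@H:1]2[CH2:2]1`, C6-C9 forms and C2-C1 forms. C6-C8, C4-C2 and C9-C1 each drop to a single bond, while C8-C4 rises to a double bond. At the saddle point the reacting atoms form a ring of six, in the exo arrangement.

What would one say from the structures alone? The forecaster reasoned that the methoxy group pushes electrons into the diene, and it reasoned that the two carbonyl groups make the imide double bond a good taker of them. It thought that this pairing should make the climb easier than in an unsubstituted case. For the reaction energy the forecaster argued that two pi bonds are traded for two sigma bonds, and it expected a strongly downhill step.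

Now we need a convention: energies are given in electronic energy at ωB97M-V/def2-TZVP//B3LYP-D3(BJ)/def2-SVP in the gas phase, unless something else is named, and a barrier is counted from the separated molecules. For the exo saddle point we get a 16.2 kcal/mol barrier in electronic energy above the separated molecules at ωB97M-V/def2-TZVP//B3LYP-D3(BJ)/def2-SVP in the gas phase. On the height of the climb, the blind forecast of 13.0 kcal/mol for the barrier in electronic energy above the separated molecules at ωB97M-V/def2-TZVP//B3LYP-D3(BJ)/def2-SVP in the gas phase was 3.2 kcal/mol too low. Across the whole step the calculation finds a reaction energy in electronic energy between the separate, relaxed molecules of the two sides at ωB97M-V/def2-TZVP//B3LYP-D3(BJ)/def2-SVP in the gas phase that comes to -49.0 kcal/mol. The blind forecast of -39.0 kcal/mol for the reaction energy in electronic energy between the separate, relaxed molecules of the two sides at ωB97M-V/def2-TZVP//B3LYP-D3(BJ)/def2-SVP in the gas phase was 10.0 kcal/mol too high.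

Next we walk through the kinds of energy for this same saddle point. With vibrations in their ground state we write a 17.7 kcal/mol barrier in electronic energy with zero-point energy above the separated molecules at ωB97M-V/def2-TZVP//B3LYP-D3(BJ)/def2-SVP in the gas phase. As for heat content, going from electronic energy to enthalpy at B3LYP-D3(BJ)/def2-SVP in the gas phase moves the barrier, counted from the separated molecules, by 0.9 kcal/mol, which counts as about the same. The free energy is the next entry on the board: going from electronic energy to free energy (harmonic, 1 atm) at B3LYP-D3(BJ)/def2-SVP in the gas phase raises the barrier, counted from the separated molecules, by 14.2 kcal/mol. Treating the soft vibrations with more care, we arrive at a 31.0 kcal/mol barrier in free energy (low modes after Grimme, 1 atm) above the separated molecules at ωB97M-V/def2-TZVP//B3LYP-D3(BJ)/def2-SVP in the gas phase. The standard state of a free energy for dissolved species fixes the concentration at which every species is counted, in place of a reference pressure. With that change of reference we have a 29.1 kcal/mol barrier in free energy (low modes after Grimme, 1 M) above the separated molecules at ωB97M-V/def2-TZVP//B3LYP-D3(BJ)/def2-SVP in the gas phase.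

The remaining question is where we begin counting. The two partners form a complex on their way to the saddle point, and from there we read a 20.8 kcal/mol barrier in electronic energy above the complex of the two partners at ωB97M-V/def2-TZVP//B3LYP-D3(BJ)/def2-SVP in the gas phase.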